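`CC(C)/[CH:9]=[S+:4]/[O-:6].c1coc([C:7]#[CH:5])c1`

Across eight reactions of one partner with alkynes that differ in the group on C7, which quantity changes from member to member along with the barrier?

Two bonds must form, C9-C7 and O6-C5. C9-S4 drops to a single bond, and C7-C5 goes from the triple bond of the alkyne to the double bond of the product. Read on the 2-furyl member, the change is `CC(C)/[CH:9]=[S+:4]/[O-:6].c1coc([C:7]#[CH:5])c1>>CC(C)[C@@H:9]1[S:4][O:6][CH:5]=[C:7]1c1ccco1`. Every atom of both reactants ends up in the product `CC(C)[C@@H:9]1[S:4][O:6][CH:5]=[C:7]1c1ccco1`, where the new ring runs through C9, S4, O6, C5 and C7. In all eight members the reacting atoms form a ring of five atoms at the transition state.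

One partner is common to every member: `CC(C)/[CH:9]=[S+:4]/[O-:6]`, with C9 doubly bonded to S4 and with O6 on S4. S4 carries the positive formal charge and O6 the negative one. The other partner is an alkyne with a hydrogen on C5 and the varied group on C7. That group is bonded directly to C7, the atom that receives C9, and it stays there on the double bond of the new ring. C5 takes up O6 and keeps its hydrogen in every member.

The eight groups fall into two sets of four. One set carries a ring of five atoms on C7. In the 2-furyl member, `[CH:5]#[C:7]c1ccco1`, C7 is joined to a ring carbon next to the ring oxygen, and the 2-thienyl member, `[CH:5]#[C:7]c1cccs1`, has sulfur at that place. The 3-furyl member, `[CH:5]#[C:7]c1ccoc1`, has the ring of the 2-furyl member, attached one carbon along. The oxazol-2-yl member, `[CH:5]#[C:7]c1ncco1`, is attached through the ring carbon that stands between oxygen and nitrogen. The other set carries an open chain. The methyl member, `[CH:5]#[C:7]C`, and the ethyl member, `[CH:5]#[C:7]CC`, hold no fluorine. In the difluoromethyl member, `[CH:5]#[C:7]C(F)F`, the carbon on C7 bears two fluorine atoms and one hydrogen, and in the trifluoromethyl member, `C#CC(F)(F)F`, it bears three fluorine atoms.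

The structures leave three things open: how much energy each member releases, how high each barrier is, and how far the forming bonds have come at the transition state. The energies come next. What follows is electronic energy at ωB97M-V/def2-TZVP on geometries from B3LYP-D3(BJ)/def2-SVP in the gas phase wherever nothing else is named, with each barrier counted from the separated molecules.

How much energy does closing the ring release in each member? In the calculation, in rising order of the reaction energy in electronic energy between the separate, relaxed molecules of the two sides at ωB97M-V/def2-TZVP//B3LYP-D3(BJ)/def2-SVP in the gas phase: the trifluoromethyl member, -61.2 kcal/mol; the oxazol-2-yl member, -59.9 kcal/mol, and the difluoromethyl member, -59.4 kcal/mol, about the same; the 2-furyl member, -55.4 kcal/mol; the 2-thienyl member, -53.2 kcal/mol, and the 3-furyl member, -52.7 kcal/mol, about the same; the ethyl member, -51.4 kcal/mol, and the methyl member, -50.9 kcal/mol, about the same. Across the series the barrier in electronic energy above the separated molecules at ωB97M-V/def2-TZVP//B3LYP-D3(BJ)/def2-SVP in the gas phase goes up as the reaction energy in electronic energy between the separate, relaxed molecules of the two sides at ωB97M-V/def2-TZVP//B3LYP-D3(BJ)/def2-SVP in the gas phase goes up. In numbers, a line through the 8 members gives the barrier in electronic energy above the separated molecules at ωB97M-V/def2-TZVP//B3LYP-D3(BJ)/def2-SVP in the gas phase a slope of 0.7 kcal/mol per kcal/mol against the reaction energy in electronic energy between the separate, relaxed molecules of the two sides at ωB97M-V/def2-TZVP//B3LYP-D3(BJ)/def2-SVP in the gas phase, with r squared 0.97 and a scatter of 0.5 kcal/mol. Can such a line forecast a member left out of it? A line against the reaction energy in electronic energy between the separate, relaxed molecules of the two sides at ωB97M-V/def2-TZVP//B3LYP-D3(BJ)/def2-SVP in the gas phase that was fitted without the trifluoromethyl member puts the barrier in electronic energy above the separated molecules at ωB97M-V/def2-TZVP//B3LYP-D3(BJ)/def2-SVP in the gas phase of that member at 17.4 kcal/mol, which came out 1.2 kcal/mol too high.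

Pair by pair, the barriers themselves come next. Among the rings, the 2-furyl and 2-thienyl members stand side by side: the barrier in electronic energy above the separated molecules at ωB97M-V/def2-TZVP//B3LYP-D3(BJ)/def2-SVP in the gas phase for the 2-furyl member, 21.6 kcal/mol, and that for the 2-thienyl member, 21.9 kcal/mol, are about the same. The 3-furyl and oxazol-2-yl members form the next pair, where the barrier in electronic energy above the separated molecules at ωB97M-V/def2-TZVP//B3LYP-D3(BJ)/def2-SVP in the gas phase for the 3-furyl member, 22.5 kcal/mol, is higher than that for the oxazol-2-yl member, 18.2 kcal/mol. The ethyl and difluoromethyl groups are then set beside each other: the barrier in electronic energy above the separated molecules at ωB97M-V/def2-TZVP//B3LYP-D3(BJ)/def2-SVP in the gas phase for the ethyl member, 23.5 kcal/mol, is higher than that for the difluoromethyl member, 18.6 kcal/mol. The remaining pair is methyl and trifluoromethyl: the barrier in electronic energy above the separated molecules at ωB97M-V/def2-TZVP//B3LYP-D3(BJ)/def2-SVP in the gas phase for the methyl member, 24.5 kcal/mol, is higher than that for the trifluoromethyl member, 16.2 kcal/mol. The eight members cover a range of 8.3 kcal/mol between the lowest and the highest value of the barrier in electronic energy above the separated molecules at ωB97M-V/def2-TZVP//B3LYP-D3(BJ)/def2-SVP in the gas phase in the series.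

How long is C9-C7 at the transition state in each member? In rising order of the length of C9-C7 at the transition state: the ethyl member, 2.26 Å, and the methyl member, 2.27 Å, about the same; the difluoromethyl member, 2.34 Å, and the trifluoromethyl member, 2.35 Å, and the 3-furyl member, 2.36 Å, about the same; the 2-furyl member, 2.41 Å, and the oxazol-2-yl member, 2.41 Å, and the 2-thienyl member, 2.43 Å, about the same. Does that distance go along with the barrier?

Among the eight members, in twelve of the seventeen pairs that differ in both, the lower barrier in electronic energy above the separated molecules at ωB97M-V/def2-TZVP//B3LYP-D3(BJ)/def2-SVP in the gas phase goes with the longer C9-C7 distance at the transition state, in the other five with the shorter: the two do not go one way together; in five further pairs the barrier differs though that distance does not.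

Now the two forming bonds. Bond orders are Wiberg bond orders in the IAO basis, at B3LYP-D3(BJ)/def2-SVP. How far have these bonds come? The transition state is early in all eight members. Take the methyl member, where C9-C7 stands at 33% of its change in bond order at the transition state of the methyl member, and O6-C5 stands at 28% of its change in bond order. Read as a pair, C9-C7 and O6-C5 are about equally far along at the transition state of the methyl member. For the two groups with fluorine, at the transition state of the trifluoromethyl member, O6-C5 and C9-C7 are about equally far along, and O6-C5 and C9-C7 are about equally far along at the transition state of the difluoromethyl member. Among the members with a ring on C7, take the 2-thienyl one, where C9-C7 stands at 25% of its change in bond order at the transition state of the 2-thienyl member, and O6-C5 stands at 38% of its change in bond order. A second ring member is the oxazol-2-yl one: on average the two forming bonds stand at 30% of their change in bond order at the transition state of the oxazol-2-yl member. For how evenly the two bonds change, the calculation assigns a synchronicity of 0.80 at the transition state of the 2-thienyl member. The difluoromethyl group comes with a synchronicity of 0.98 at the transition state of the difluoromethyl member.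

Does the reaction energy go along with the barrier here?

Among the eight members, in every pair that differs in both, the lower barrier in electronic energy above the separated molecules at ωB97M-V/def2-TZVP//B3LYP-D3(BJ)/def2-SVP in the gas phase goes with the lower reaction energy between the separate, relaxed molecules of the two sides.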